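`C[C@@H:8]1[S:9][CH:2]=[C:3]1[N+](=O)[O-]>>C/[CH:8]=[C:3](\[N+](=O)[O-])[CH:2]=[S:9]`

`C[C@H:8]1[S:9][CH:2]=[C:3]1c1ccco1>>C/[CH:8]=[C:3](\c1ccco1)[CH:2]=[S:9]`

Read from left to right, both reactions drawn here are of one class: each is a four-electron ring opening of a 2H-thiete.

The one group that changes between the two structures sits on C3: the nitro member has a nitro group there, and the 2-furyl member has a 2-furyl group, a furan ring joined through the carbon next to its oxygen. Each reactant is a four-membered ring of one sulfur atom and three carbon atoms, with one double bond in the ring. Going round it, S9 is bonded to C8 and C2, C2 is double-bonded to C3, and C3 closes the ring to C8. C8 is the saturated ring carbon and bears a methyl group and one hydrogen; C2 bears one hydrogen. In both members S9-C8 breaks and the ring opens. C2-C3 drops to a single bond, while S9-C2 and C3-C8 each rise to a double bond. The changed group stands on C3, an atom directly bonded to C8 and outside the bond that breaks; C3 keeps its three neighbours, and two of its bonds change their drawn order. Each product is an open-chain thioaldehyde with C2 as its thiocarbonyl carbon. C8 carries the methyl group at the end of the chain, and C3, between C2 and C8, keeps the group that marks its member.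

Two barriers that lie 1.0 kcal/mol or less apart count as too close to call; the barriers are given in electronic energy, all of them at B3LYP-D3(BJ)/def2-SVP; the geometries come from the gas phase for both media; for either member a barrier is the height above the reactant at its lowest located minimum. The nitro member comes to a barrier of 20.4 kcal/mol in the gas phase, the 2-furyl member to one of 21.7 kcal/mol: the nitro member has the lower barrier, by 1.3 kcal/mol. The nitro member's barrier stands at 19.9 kcal/mol and the 2-furyl member's at 20.9 kcal/mol in a conductor-like polarizable continuum model of acetonitrile; the gap, 1.0 kcal/mol, is too close to call. The change from the gas phase to the conductor-like model of acetonitrile moves the nitro member's barrier by -0.5 kcal/mol and the 2-furyl member's by -0.8 kcal/mol; taken as the 2-furyl member's barrier less the nitro member's, the gap is +1.3 kcal/mol in the gas phase and +1.0 kcal/mol in the conductor-like model of acetonitrile, a move of 0.3 kcal/mol. Over 114 counted pairs, made of 91 reactions of this class, the same change of medium moves a barrier by 1.2 kcal/mol in the median and a pair's gap by 0.4 kcal/mol, sizes without sign; eight of ten gaps move by 0.9 kcal/mol or less; of the 72 pairs whose gap is called in the gas phase, the order in the conductor-like model of acetonitrile is the same in 67, the reverse in none and too close to call in 5; the count takes in this pair too. With a further pair of the class in view, the estimate of the gap in the conductor-like model of acetonitrile is the gap in the gas phase, to within 0.9 kcal/mol in eight cases of ten; a barrier by itself moves by 1.2 kcal/mol in the median, at least twice as far as a gap (0.4 kcal/mol); none of these numbers says how accurate the continuum model is. Worked on this pair: a move of 0.3 kcal/mol, within the allowance of 0.9 kcal/mol; the pair's order, called in the gas phase, comes too close to call in the conductor-like model of acetonitrile.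

How often such an estimate holds was counted on some computed cases of the class; for further cases it may hold less often.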